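`Fc1ccc(/[N:8]=[CH:5]/[O:1][c:3]2ccccc2)cc1`

C3-N8 forms and C3-O1 breaks in this step: `Fc1ccc(/[N:8]=[CH:5]/[O:1][c:3]2ccccc2)cc1>>Fc1ccc([N:8]([CH:5]=[O:1])[c:3]2ccccc2)cc1`. The step drawn here, read from left to right, is a Chapman rearrangement. The left side is one molecule, `Fc1ccc(/[N:8]=[CH:5]/[O:1][c:3]2ccccc2)cc1`, an imidate. A chain of three atoms, O1, C5 and N8, links its two aromatic rings, with a plain phenyl ring on O1 through C3 and a para-fluorophenyl ring on N8. The right side is also one molecule, `[O:1]=[CH:5][N:8]([c:3]1ccccc1)c1ccc(F)cc1`, a formamide, and it is an isomer of the left side: the same atoms in the same number, joined differently. C3 is the ring carbon that changes partner: it carries oxygen on the left and nitrogen on the right, and its ring bears no substituent. The fluorine stands on the other ring, para to N8. O1 and N8 are both bonded to C5, so the old and the new attachment points of the phenyl ring lie one atom apart. C5-N8 drops to a single bond, and O1-C5 rises to a double bond. C5 carries one hydrogen, which makes the new carbonyl group a formyl group. On the right, N8 has three carbon neighbours, C3 among them, and it bears no hydrogen on either side. Both reaction energies are differences between the reactant and the product, each at its lowest located minimum, product side less reactant side; the geometries, the harmonic frequencies and the energies all come from one level, B3LYP-D3(BJ)/def2-SVP in the gas phase; throughout this class one molecule becomes another; 298.15 K, every species an ideal gas at 1 atm. The correction of this step is +0.9 kcal/mol: its reaction energy is -17.9 kcal/mol in electronic energy and -17.0 kcal/mol in free energy. By itself the entropy term is +0.6 kcal/mol: no molecule is gained or lost, so little free motion is traded for vibration or back; the rest of the correction, +0.3 kcal/mol, is zero-point energy and thermal enthalpy. Over all 14,077 computed steps in which one molecule becomes another, whatever their class, none larger than 26 non-hydrogen atoms, the corrections have their median at 0.0 kcal/mol; -1.7 kcal/mol to +2.8 kcal/mol holds four in five; a step of an unknown class can go by its electronic reaction energy alone, give or take 2.8 kcal/mol. In this class by itself 151 steps are counted: a median correction of +1.0 kcal/mol, with four in five from +0.4 kcal/mol to +1.9 kcal/mol; this step's own correction lies inside that range. To estimate the reaction energy in free energy of a further step of this class, add 1.0 kcal/mol to its electronic reaction energy and allow 0.9 kcal/mol (how far that range reaches from its median); a margin here is on the correction alone, not on the reaction energy's own accuracy. Worked on this step, the rule by the count of molecules keeps -17.9 kcal/mol; computed: -17.0 kcal/mol; 0.9 kcal/mol apart, inside the count's margin of 2.8 kcal/mol. By the class's rule the estimate is -17.9 kcal/mol plus 1.0 kcal/mol, or -16.9 kcal/mol: a gap of 0.1 kcal/mol to the computed -17.0 kcal/mol, inside that rule's margin of 0.9 kcal/mol; the nearer estimate is the class's.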